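The ring on the left of `C[C@@:7]1(Oc2ccccc2)[CH:5]=[CH:2][C:4]1=O>>C/[C:7](Oc1ccccc1)=[CH:5]\[CH:2]=[C:4]=O` holds four carbons. C7 carries a methyl group and a phenoxy group, and it is joined to both C4 and C5. C4 is the carbonyl carbon, with C7 on one side and C2 on the other. C5 and C2 each bear one hydrogen and share the ring double bond. The bond between C4 and C7 thus has the carbonyl group at one end and the carbon with the two substituents at the other.

The step drawn here, read from left to right, is an electrocyclic ring opening of a cyclobutenone to a vinylketene.

Which bonds have to change? Comparing the two drawings, C4-C7 breaks and the ring opens, and no new bond joins two atoms that were apart. C4-C2 rises to a double bond, which gives the carbonyl carbon two double bonds in the open chain. C5-C7 rises to a double bond, and C2-C5 drops to a single bond.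

Charges are IAO charges and bond orders are Wiberg bond orders in the IAO basis, at B3LYP-D3(BJ)/def2-SVP.

How far has the ring bond stretched at the saddle point? The optimised structures have C4-C7 measuring 1.59 Å at the reactant end of the path and C4-C7 measuring 2.11 Å at the transition state.

Bond orders give a second measure of the same structure, which has C4-C7 with a bond order of 0.39. Along the carbon chain stand C4-C2 with a bond order of 1.34, C5-C7 with a bond order of 1.28 and C2-C5 with a bond order of 1.44. On the scale from ring to open chain, C4-C7 has covered 58% of the way to its product bond order.

Does charge gather at either end of the breaking bond? The calculation places 0.35 e on C4 at the reactant end of the path and 0.18 e on C7. Next come 0.35 e on C4 at the transition state and 0.14 e on C7.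

Where between reactant and product does this structure lie, and does anything interrupt the way there? The saddle point is central, and the path has a single stage.

How high is the climb to that point? What follows is electronic energy at ωB97M-V/def2-TZVP on geometries from B3LYP-D3(BJ)/def2-SVP in the gas phase wherever nothing else is named, with each barrier counted from the minimum at the reactant end of the path. The climb comes out as a barrier of 26.9 kcal/mol above the minimum at the reactant end of the path, in electronic energy at ωB97M-V/def2-TZVP//B3LYP-D3(BJ)/def2-SVP in the gas phase.

Where does the step end, once the open chain has formed? The calculation closes it with a reaction energy of -3.7 kcal/mol between the minima at the two ends of the path, in electronic energy at ωB97M-V/def2-TZVP//B3LYP-D3(BJ)/def2-SVP in the gas phase.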